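A thiazole ring and a pyridine ring stand on either side of the amide in case A, `c1([n:2][c:1](cs1)[C:6](=[O:8])[NH:4][c:3]1c(cc(n[cH:5]1)C)N1CCNCC1)N1C(c2c(C1)ccc(c2)OC)=O`: the carbonyl carbon C6 is bonded to the thiazole carbon C1, whose ring neighbour is the nitrogen N2, and N4 carries H4 and the pyridine carbon C3, with a piperazine ring on the adjacent ring carbon and C5 on the other side. Farther out, the pyridine bears a methyl group, and the thiazole carbon between sulfur and N2 holds the nitrogen of a lactam fused to a benzene ring with a methoxy group. A pyrrole ring and a benzene ring take the same places in case B, `c1(c[cH:15][c:13]([NH:14][C:11]([c:9]2ccc[nH]2)=[O:12])c(c1)Cl)C(=O)N1CCC(CC1)N1CCCCC1`: C11 is bonded to the pyrrole carbon C9, next to the ring nitrogen with its hydrogen, and N14 carries H14 and the benzene carbon C13, with chlorine on the adjacent ring carbon and C15 on the other side. Opposite C13, the benzene ring holds a carbonyl joined to a piperidine nitrogen, and that piperidine carries a second piperidine ring at its far carbon. Each shows a turn around the bond from carbon to nitrogen in an N-aryl amide. Common to the drawings are a carbonyl on a five-membered aromatic ring, a hydrogen on the amide nitrogen and a six-membered aromatic ring on that nitrogen. The drawings part at the ring nitrogen, where N2 carries no hydrogen and the pyrrole nitrogen carries its own, and beside the aromatic carbon on the amide nitrogen, where a piperazine ring stands against chlorine. Both geometries and energies rest on OrbMol v2, a neural network potential. In the form it leaves C3 of case A stands on the side of O8, and in the form it reaches H4 does. At the saddle point C3 and H4 of case A straddle the carbonyl plane and lean toward O8. The torsion O8-C6-N4-H4 of case A moves from about 175° through 66° at the saddle point to about -5°, and the torsion angle O8-C6-N4-C3 of case A goes from about 5° in the form it leaves to -63° at the saddle point and to about 175° in the form it reaches. C6-N4 of case A reads 1.44 Å in the transition state, against 1.36 Å in the form it leaves and 1.36 Å in the form it reaches. The sum of the three bond angles at N4 of case A moves from 359° through about 340° at the saddle to 360°. C6-O8 of case A goes from 1.22 Å in the form it leaves to 1.21 Å in the transition structure and to 1.22 Å in the form it reaches, and C6-C1 of case A goes from 1.49 Å in the form it leaves to 1.48 Å at the transition state and to 1.49 Å in the form it reaches. H4 and N2 are joined through N4, C6 and C1, and that contact is the one to follow as the amide turns. On the thiazole side, the contact H4···N2 of case A moves from 2.2 Å through 3.5 Å at the saddle point to 3.9 Å. On the pyridine side, the departure from flat about N4-C3 of case A is about 40° in the form it leaves, about 60° at the saddle point and about 70° in the form it reaches. OrbMol v2 was fitted to ωB97M-V in def2-TZVPD. Case B can be read in the same order. The side of O12 of case B is held by C13 in the form it leaves and by H14 in the form it reaches. At the transition state C13 and H14 of case B straddle the carbonyl plane and lean toward O12. The dihedral angle O12-C11-N14-H14 of case B moves from about 175° through 70° at the saddle to about 15°, and at the saddle point the dihedral angle O12-C11-N14-C13 of case B comes to -65°; it is about 0° in the form it leaves and about -165° in the form it reaches. At the saddle point C11-N14 of case B comes to 1.44 Å; it is 1.37 Å in the form it leaves and 1.37 Å in the form it reaches. The angle sum at N14 of case B reads about 345° at the saddle, against 360° in the form it leaves and 360° in the form it reaches. C11-O12 of case B is 1.22 Å in the form it leaves, 1.21 Å at the saddle point and 1.22 Å in the form it reaches, and in the form it leaves C11-C9 of case B is 1.47 Å, at the saddle point 1.45 Å, in the form it reaches 1.47 Å. N14-C13 of case B turns as well on the way: at the saddle point the departure from flat about N14-C13 of case B comes to about 30°; it is about 5° in the form it leaves and about 40° in the form it reaches. The zero is the starting minimum, with gas-phase electronic energy. The turning amides carry a 20.6 kcal/mol barrier for case A and a barrier of 13.1 kcal/mol for case B. A single starting conformer stands behind each barrier. Beyond the saddle, the second minimum of case A sits 2.7 kcal/mol above the first, and that form faces 17.9 kcal/mol for the reverse step of case A. Counted from the start, the final form of case B is 5.2 kcal/mol higher, and that form faces a barrier of 7.9 kcal/mol for the way back of case B. Each molecule has a single located transition state here, and more may exist. Which of the pair climbs further for this turn? Case A has the higher barrier, 7.5 kcal/mol above that of case B. The drawings set a thiazole and pyridine pair against a pyrrole and benzene pair. These are different molecules, so a gap in barrier need not come from the axis alone.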